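The 4-methoxyphenyl member: `COc1ccc([C:6]2=[CH:1][C@H:3]3O[C@@H:4]2[CH:8]=[CH:9]3)cc1>>COc1ccc([C:6]#[CH:1])cc1.o1[cH:3][cH:9][cH:8][cH:4]1`

The 3,5-difluorophenyl member: `Fc1cc(F)cc([C:6]2=[CH:1][C@@H:3]3O[C@H:4]2[CH:8]=[CH:9]3)c1>>Fc1cc(F)cc([C:6]#[CH:1])c1.o1[cH:3][cH:9][cH:8][cH:4]1`

The two reactions drawn here belong to one class: read from left to right, each is a retro-Diels-Alder loss of an alkyne from a 7-oxanorbornadiene to a furan.

Both reactions share the same core and the same bond changes. The core is a bicycle: six carbons, C3, C1, C6, C4, C8 and C9, make a ring, and an oxygen bridges C3 and C4, the two junction carbons. Each of those junction carbons carries one hydrogen, and so do C1, C8 and C9. The drawing has two double bonds in the core, C6-C1 and C9-C8. Two bonds break, C3-C1 and C4-C6, and no new bond forms between atoms that were apart. C3-C9 rises to a double bond, and C8-C4 rises to a double bond. C9-C8 drops to a single bond. C6-C1 rises to a triple bond. The five-membered ring of the oxygen, C3, C9, C8 and C4 stays closed and leaves as furan, the same product in both reactions. C6 and C1 leave as a terminal alkyne, with the hydrogen on C1 and the aryl ring on C6.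

The one group that changes is that aryl ring. It stands directly on C6, a reacting atom that loses its bond to C4. In the 4-methoxyphenyl member, the ring carries a methoxy group para to its link with C6. In the 3,5-difluorophenyl member, it carries two fluorines, each meta to that link. The alkyne keeps this ring as drawn.

Either member's barrier starts from the reactant at its lowest located minimum; each structure is the one optimised at B3LYP-D3(BJ)/def2-SVP, whatever the level of its energy; gaps of 1.0 kcal/mol or less are left uncalled; electronic energy and the gas phase hold for every barrier here.

At B3LYP/def2-SVP, the 4-methoxyphenyl member has a barrier of 35.8 kcal/mol and the 3,5-difluorophenyl member one of 34.5 kcal/mol, a gap of 1.3 kcal/mol with the 3,5-difluorophenyl member as the lower.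

At B3LYP-D3(BJ)/def2-SVP the barrier is 35.9 kcal/mol for the 4-methoxyphenyl member and 35.0 kcal/mol for the 3,5-difluorophenyl member, a gap of 0.9 kcal/mol: too close to call.

From B3LYP/def2-SVP to B3LYP-D3(BJ)/def2-SVP the 4-methoxyphenyl member's barrier moves by +0.1 kcal/mol and the 3,5-difluorophenyl member's by +0.5 kcal/mol; taken as the 3,5-difluorophenyl member's barrier less the 4-methoxyphenyl member's, the gap is -1.3 kcal/mol at B3LYP/def2-SVP and -0.9 kcal/mol at B3LYP-D3(BJ)/def2-SVP, a move of 0.4 kcal/mol.

For the 202 pairs counted in this class, which 157 reactions make up, barriers move by 0.4 kcal/mol in the median, gaps by 0.2 kcal/mol, each taken without its sign; in eight of ten pairs the gap moves by 0.4 kcal/mol at most; 92 of the pairs have a gap that is called at B3LYP/def2-SVP: at B3LYP-D3(BJ)/def2-SVP the order is kept in 88 of these, turned round in none and too close to call in 4; this pair is one of those counted.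

For a further pair of this class, the gap at B3LYP-D3(BJ)/def2-SVP is usually found within 0.4 kcal/mol of the gap at B3LYP/def2-SVP; a barrier by itself moves by 0.4 kcal/mol in the median, at least twice as far as a gap (0.2 kcal/mol); how true either level is lies outside these numbers.

With 0.4 kcal/mol, the move of this pair's gap lies within the 0.4 kcal/mol that eight of ten keep; the order of the two is called at B3LYP/def2-SVP and too close to call at B3LYP-D3(BJ)/def2-SVP.

How often such an estimate holds was counted on some computed cases of the class; for further cases it may hold less often.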